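`CC(=O)[N-:7]/[N+:5](C)=[N:4]/C.CC(=O)O[CH:2]=[CH2:9]>>CC(=O)O[C@H:2]1[N:7](C(C)=O)[N:5](C)[N:4](C)[CH2:9]1`

`COC(=O)[N-:7]/[N+:5](C)=[N:4]/C.CC(=O)O[CH:2]=[CH2:9]>>COC(=O)[N:7]1[N:5](C)[N:4](C)[CH2:9][C@@H:2]1OC(C)=O`

As drawn, from left to right, either reaction is a 1,3-dipolar cycloaddition of an azimine to an alkene.

Common to the acetyl member and the methoxycarbonyl member is the alkene, vinyl acetate, in which C2 bears the acetoxy group through its oxygen and C9 is a terminal methylene carbon. Common too is the chain of three nitrogen atoms in the dipole. N4 carries a methyl group and is drawn doubly bonded to N5; N5 carries a second methyl group and a formal positive charge; N7 is singly bonded to N5 and carries a formal negative charge. In both members, N4-C9 forms at one end of the chain and N7-C2 forms at the other. The drawn double bond N4-N5 drops to a single bond, and the drawn double bond C9-C2 drops to a single bond.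

The one group that is changed sits directly on N7, an atom that gains a bond in the reaction. In each member a carbonyl carbon is bonded to N7; that carbon carries a methyl group in the acetyl member and a methoxy group in the methoxycarbonyl member.

Each product is a saturated five-membered ring of three adjacent nitrogen atoms and two carbon atoms. In it, C2 holds the acetoxy group and is bonded to N7, N4 and N5 each keep their methyl group, and C9 is the methylene carbon of the ring.

Every barrier below is an electronic energy in the gas phase; a gap is called only where it is larger than 1.0 kcal/mol; the geometries come from B3LYP-D3(BJ)/def2-SVP for both levels; both members' barriers are counted from the separated molecules. Each member's transition state is the endo one; the exo paths are not compared here.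

At B3LYP-D3(BJ)/def2-SVP one finds a barrier of 6.1 kcal/mol for the acetyl member and of 5.6 kcal/mol for the methoxycarbonyl member: 0.5 kcal/mol apart, and so too close to call.

For the acetyl member the barrier at ωB97M-V/def2-TZVP is 15.8 kcal/mol, for the methoxycarbonyl member it is 14.7 kcal/mol; between the two lies a gap of 1.1 kcal/mol, the methoxycarbonyl member being the lower.

Set against B3LYP-D3(BJ)/def2-SVP, ωB97M-V/def2-TZVP moves the acetyl member's barrier by +9.7 kcal/mol and the methoxycarbonyl member's by +9.1 kcal/mol; the gap between the two, counted as the methoxycarbonyl member's barrier less the acetyl member's, changes from -0.5 kcal/mol to -1.1 kcal/mol, by 0.6 kcal/mol.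

With 189 pairs of 162 reactions of this class counted, the sizes of the moves have these medians: 7.7 kcal/mol for a barrier, 0.8 kcal/mol for a gap; for eight of ten gaps the move is 1.4 kcal/mol or less; among the 117 pairs with a called gap at B3LYP-D3(BJ)/def2-SVP the order is the same at ωB97M-V/def2-TZVP for 91, the other way round for none and too close to call for 26; this pair is one of those counted.

If a further pair of this class is in question, take the gap at B3LYP-D3(BJ)/def2-SVP as the estimate of the gap at ωB97M-V/def2-TZVP, usually to within 1.4 kcal/mol; a barrier by itself moves by 7.7 kcal/mol in the median, at least twice as far as a gap (0.8 kcal/mol); what is counted is what the change of level does to a pair's gap, not the error of either level.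

Here the gap moves by 0.6 kcal/mol, which is within the allowance of 1.4 kcal/mol; and an order that cannot be called at B3LYP-D3(BJ)/def2-SVP is called at ωB97M-V/def2-TZVP: the lower barrier is the methoxycarbonyl member's.

How often such an estimate holds was counted on some computed cases of the class; for further cases it may hold less often.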